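`COC/[CH:6]=[CH:5]/[CH2:9][O:3][C:2](N(C)C)=[S:1]`

Start from the drawing. C6 carries a methoxymethyl group and is double-bonded to C5, and C5 is joined to the methylene carbon C9. C9 holds O3, and O3 is bonded to C2. C2 also bears a dimethylamino group and is double-bonded to the sulfur S1. The whole change as drawn: `COC/[CH:6]=[CH:5]/[CH2:9][O:3][C:2](N(C)C)=[S:1]>>COC[C@H:6]([CH:5]=[CH2:9])[S:1][C:2](N(C)C)=[O:3]`. Bookkeeping for later: S1-C6 forms and O3-C9 breaks. C2-O3 rises to a double bond and S1-C2 drops to a single bond. At the other end, C9-C5 rises to a double bond and C5-C6 drops to a single bond. In the product, C6 carries S1, the methoxymethyl group and the vinyl unit made of C5 and C9.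

The step drawn here, read from left to right, is a [3,3] rearrangement of an O-allylic thiono compound to the S-allylic thiolo compound, drawn as one step.

The structures come from B3LYP-D3(BJ)/def2-SVP: the saddle point and the minima on both sides were optimised there, and every other level below is a single point on those structures. At the saddle point, S1, C2, O3, C9, C5 and C6 form a ring of six atoms, a chair. Open questions for me: how high is the barrier, and what number does each other level put on it?

Energies are given in electronic energy at B3LYP-D3(BJ)/def2-SVP in the gas phase and a barrier is counted from the reactant at its lowest located minimum, unless something else is named. The calculation finds a barrier of 28.3 kcal/mol in electronic energy above the reactant at its lowest located minimum at B3LYP-D3(BJ)/def2-SVP in the gas phase for the step. The product end comes with a -9.8 kcal/mol reaction energy in electronic energy between the reactant and the product, each at its lowest located minimum at B3LYP-D3(BJ)/def2-SVP in the gas phase.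

Basis set next. Keeping the same functional and changing the basis set, the step has a barrier of 26.8 kcal/mol in electronic energy above the reactant at its lowest located minimum at B3LYP-D3(BJ)/def2-TZVP//B3LYP-D3(BJ)/def2-SVP in the gas phase. That single point also gives a -11.4 kcal/mol reaction energy in electronic energy between the reactant and the product, each at its lowest located minimum at B3LYP-D3(BJ)/def2-TZVP//B3LYP-D3(BJ)/def2-SVP in the gas phase. From B3LYP-D3(BJ)/def2-SVP to B3LYP-D3(BJ)/def2-TZVP//B3LYP-D3(BJ)/def2-SVP the barrier, counted from the reactant at its lowest located minimum, falls by 1.5 kcal/mol; both barriers are in electronic energy in the gas phase.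

What comes from the single point that drops the dispersion term and also changes the basis set? There the step has a barrier of 30.0 kcal/mol in electronic energy above the reactant at its lowest located minimum at B3LYP/6-31G(d)//B3LYP-D3(BJ)/def2-SVP in the gas phase. Its product end comes with a -7.4 kcal/mol reaction energy in electronic energy between the reactant and the product, each at its lowest located minimum at B3LYP/6-31G(d)//B3LYP-D3(BJ)/def2-SVP in the gas phase. From B3LYP-D3(BJ)/def2-SVP to B3LYP/6-31G(d)//B3LYP-D3(BJ)/def2-SVP the barrier, counted from the reactant at its lowest located minimum, rises by 1.7 kcal/mol; both barriers are in electronic energy in the gas phase.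

Last, another functional on the basis set of the geometry. This single point gives the step a barrier of 31.5 kcal/mol in electronic energy above the reactant at its lowest located minimum at PBE0-D3(BJ)/def2-SVP//B3LYP-D3(BJ)/def2-SVP in the gas phase. For the product end it gives a -9.8 kcal/mol reaction energy in electronic energy between the reactant and the product, each at its lowest located minimum at PBE0-D3(BJ)/def2-SVP//B3LYP-D3(BJ)/def2-SVP in the gas phase. From B3LYP-D3(BJ)/def2-SVP to PBE0-D3(BJ)/def2-SVP//B3LYP-D3(BJ)/def2-SVP the barrier, counted from the reactant at its lowest located minimum, rises by 3.2 kcal/mol; both barriers are in electronic energy in the gas phase.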